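`[H]/N=[C:7]1/NC[N:5]1/[CH:2]=[N:9]/C`

Four reacting atoms form the ring at the saddle point of this step: C7, N5, C2 and N9. The step is `[H]/N=[C:7]1/NC[N:5]1/[CH:2]=[N:9]/C>>[H]/N=[C:7]1/NC[N:5]=[CH:2][N:9]1C`.

I read the reactant first. C7 and N5 are bonded to each other inside its ring, which also holds a second nitrogen and a methylene carbon. C7 carries a doubly bonded nitrogen with its hydrogen. N5 carries a side chain in which C2 is double-bonded to N9, and N9 bears the methyl group. Now I read the product. The N9-C7 bond forms. The C7-N5 bond breaks. The C2-N5 bond rises to a double bond, and the N9-C2 bond drops to a single bond. So the side chain is taken into the ring, and the product's ring has six atoms.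

I fix the geometries now. The saddle point and the minima on both sides were optimised at B3LYP-D3(BJ)/def2-SVP. Every other level here is a single point on those geometries. How high is the barrier? How far does that number differ from level to level? What does the reaction energy come to at each?

Unless something else is named, an energy here is an electronic energy at B3LYP-D3(BJ)/def2-SVP in the gas phase, and a barrier is counted from the minimum at the reactant end of the path. For the optimised structures, the calculation gives a 53.0 kcal/mol barrier in electronic energy above the minimum at the reactant end of the path at B3LYP-D3(BJ)/def2-SVP in the gas phase. The first single point brings a 54.4 kcal/mol barrier in electronic energy above the minimum at the reactant end of the path at B3LYP/def2-SVP//B3LYP-D3(BJ)/def2-SVP in the gas phase. The second single point brings a 57.3 kcal/mol barrier in electronic energy above the minimum at the reactant end of the path at M06-2X/def2-TZVP//B3LYP-D3(BJ)/def2-SVP in the gas phase.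

I turn to the product end of the step. The optimised structures give a reaction energy of -24.9 kcal/mol in electronic energy between the minima at the two ends of the path at B3LYP-D3(BJ)/def2-SVP in the gas phase. The first single point yields a reaction energy of -22.9 kcal/mol in electronic energy between the minima at the two ends of the path at B3LYP/def2-SVP//B3LYP-D3(BJ)/def2-SVP in the gas phase. The second yields a reaction energy of -25.7 kcal/mol in electronic energy between the minima at the two ends of the path at M06-2X/def2-TZVP//B3LYP-D3(BJ)/def2-SVP in the gas phase.

Now I take the shifts in the barrier, in that same order. Going from B3LYP-D3(BJ)/def2-SVP to B3LYP/def2-SVP//B3LYP-D3(BJ)/def2-SVP, in electronic energy in the gas phase, raises the barrier, counted from the minimum at the reactant end of the path, by 1.4 kcal/mol. Then, going from B3LYP-D3(BJ)/def2-SVP to M06-2X/def2-TZVP//B3LYP-D3(BJ)/def2-SVP, in electronic energy in the gas phase, raises the barrier, counted from the minimum at the reactant end of the path, by 4.3 kcal/mol.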